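Start at the reactant end of the path, before any bond has started to change: two separate molecules, and the whole step as drawn is `Cl[C:2]#[N+:6][N-:7]c1ccccc1.C[Se][CH:9]=[CH2:3]>>C[Se][C@H:9]1[N:7](c2ccccc2)[N:6]=[C:2](Cl)[CH2:3]1`. The step drawn here, read from left to right, is a 1,3-dipolar cycloaddition of a nitrile imine to an alkene.

Nitrile imine: a chain of three heavy atoms, C2, N6 and N7. C2 carries a chlorine and is drawn with a triple bond to N6. N6 has a formal plus charge, N7 a formal minus charge. N7 carries a phenyl ring, bonded through one of its ring carbons. N6 has no group of its own.

Alkene: this is methyl vinyl selenide. Its double bond runs between C9 and C3. C3 is the bare methylene end, with two hydrogens and nothing else. C9 carries one hydrogen and the selenium, and the selenium carries a methyl group. So the two ends of the alkene differ, and it pays to note which end goes where.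

Now the bonds. Two bonds form. C2-C3 joins the chlorine-bearing carbon to the methylene end. N7-C9 joins the phenyl-bearing nitrogen to the selenium-bearing carbon. C3-C9 drops to a single bond. No atom leaves: every atom of both reactants ends up in the one product. In words, the carbon-nitrogen triple bond of the nitrile imine is drawn as a double bond in the product, while N6 stays joined to N7 by a single bond as drawn. The formal charges of the reactant are gone from the product as drawn.

The product is one molecule with a five-membered ring holding three carbons and two adjacent nitrogens. Going round it: C9, N7, N6, C2, C3, back to C9. C2 keeps its chlorine and is now the carbon of the ring's carbon-nitrogen double bond. N7 keeps its phenyl ring and has three single bonds, to N6, to C9 and to the phenyl carbon. C3 is the ring methylene, between C2 and C9. C9 keeps its hydrogen and its methylselanyl group, and with N7 and C3 as its other two neighbours it is a stereocentre, drawn with one configuration.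

Recap for later: chlorine on C2, phenyl on N7, methylselanyl on C9, hydrogens alone on C3.

Energies are electronic, at B3LYP-D3(BJ)/def2-SVP in the gas phase, counted from the complex of the two partners; how far a bond has come means the share made of its change in Wiberg bond order between the path's two ends. The step has a barrier of 4.7 kcal/mol and a reaction energy of -65.0 kcal/mol. At the saddle point C2-C3 measures 2.37 Å (bond order 0.21) and N7-C9 measures 2.73 Å (bond order 0.11). The 292 steps of its class, computed alike, have a median of 23% for how far the two forming bonds have come at the saddle point, and eight of ten lie between 19% and 26%; here it is 16% on the mean: this step lies under the lower end of that span. Halved at the median of their reaction energies, -56.1 kcal/mol, these steps show a median of 22% at the saddle points of the more downhill half and of 25% in the other half: in this class the bonds have come less far at the saddle points of the more downhill steps; this step is of the more downhill half. From class to class: of the 167 classes computed alike, the third whose median reaction energies are the most downhill (-107.9 kcal/mol to -35.0 kcal/mol) has its classes' saddle points at a median of 26%, the middle third 39%, the third at the uphill end (-7.8 kcal/mol to +38.4 kcal/mol) 51%; this step's class, at -56.1 kcal/mol, is of the first third; for related steps textbooks know this direction, the more downhill the earlier the saddle point, as the Hammond postulate. Eight of ten or more of the steps of this step's class keep within 4 points of its median; allow for as much on a next step of the class; less far the more downhill that next step is.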